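At the reactant end of the path, before any bond has started to change, the two partners are still two molecules, and the step as drawn runs `[CH:2]#[N+:6][NH-:5].COC(=O)[C:8]#[C:3]C(F)(F)F>>COC(=O)[c:8]1[nH:5][n:6][cH:2][c:3]1C(F)(F)F`.

As drawn, from left to right, this step is a 1,3-dipolar cycloaddition of a nitrile imine to an alkyne.

What is the nitrile imine made of? In `[CH:2]#[N+:6][NH-:5]` three atoms stand in a chain: C2, N6 and N5. C2 carries one hydrogen and is joined to N6 by a triple bond. N6 bears a positive formal charge and is joined by a single bond to N5, which bears a negative formal charge and one hydrogen. Beyond these two hydrogens the chain carries no group at either end.

What does the alkyne bring? In `COC(=O)[C:8]#[C:3]C(F)(F)F` the triple bond links C8 and C3, and neither carbon carries a hydrogen. On C8 sits the methyl ester group, bound through its carbonyl carbon. On C3 sits the trifluoromethyl group, with its three fluorines on the carbon next to C3. Each alkyne carbon bears one group, and the two groups differ.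

Which atoms meet? The ends of the chain go to the ends of the triple bond. C2-C3 forms, a new bond from the carbon with the hydrogen to the carbon with the trifluoromethyl group. N5-C8 forms as well, a new bond from the nitrogen with the hydrogen to the carbon with the ester group. These are the two bonds that form, and the drawn structures show no bond that breaks: each pair of atoms bonded at the start stays bonded at the end.

What has become of the triple bonds? C2-N6 and C3-C8 are drawn triple in the reactants and as ring bonds in the product.

What stands at the product end? The structure `COC(=O)[c:8]1[nH:5][n:6][cH:2][c:3]1C(F)(F)F` has a ring of five atoms running C8, N5, N6, C2, C3 and back to C8, with no formal charge on any atom. The ester group stays on C8, with N5 and its hydrogen next to it. The trifluoromethyl group stays on C3, with C2 and its hydrogen next to it. N6 carries no hydrogen and no group.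

Where do the reacting atoms stand between the two ends? At the saddle point C2, C3, C8, N5 and N6 form a ring of five atoms.

Counted from the complex of the two partners, the energies are electronic, at B3LYP-D3(BJ)/def2-SVP in the gas phase; how far a bond has come is measured by the share made of its change in Wiberg bond order from end to end of the path. This step's barrier is 4.9 kcal/mol and its reaction energy -113.8 kcal/mol. The saddle point in numbers: C2-C3 2.28 Å (bond order 0.24) and N5-C8 2.51 Å (bond order 0.16).

At the saddle point the two forming bonds have come 14% of their way on the mean; its class, 149 steps computed alike, has a median of 15%, with eight of ten from 13% to 17%: this step lies at the lower edge of that span, within a point of its end. Of these steps the half with a reaction energy of -107.9 kcal/mol or under has its saddle points at a median of 14%, the other half at 16%: 2 points apart, the more downhill half the less far along, but step by step the tie is weak (a correlation of +0.44 between reaction energy and progress; under +0.50): in this class the two halves do not part clearly; this step is of the more downhill half. Beside two other classes computed alike, from the most downhill on, each with its median reaction energy and the median of how far the bonds have come at its saddle points: this step's own class, 149 steps: -107.9 kcal/mol, 15%; 53 steps of the kind a [2+2] cycloaddition of a ketene with an alkene to a cyclobutanone: -28.4 kcal/mol, 41%; 409 steps of the kind a retro-hetero-Diels-Alder loss of carbon dioxide from a 3,6-dihydro-2-pyranone to a diene: -0.4 kcal/mol, 53%. Eight of ten or more of the steps of this step's class keep within 2 points of its median; allow for as much on a next step of the class.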